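`Clc1ccc([NH2:5])cc1.C=CC(C)=[C:7]=[O:8]`

Let us start at the board with the bonds. N5-C7 has to form, and C7-O8 drops to a single bond. No bond breaks in the drawing. We write the whole change out: `Clc1ccc([NH2:5])cc1.C=CC(C)=[C:7]=[O:8]>>C=C/C(C)=[C:7](/[NH2+:5]c1ccc(Cl)cc1)[O-:8]`. The step drawn here, read from left to right, is a binding step of an addition of a nitrogen nucleophile to a heterocumulene (the nitrogen binds to the middle carbon and the zwitterion forms).

Let us take the left side slowly. N5 is the nitrogen of an amino group on a benzene ring, and it carries two hydrogens. A chlorine atom stands on the ring carbon across from the carbon that bears N5. The second partner is an open chain. C7 has two neighbours and two double bonds: one to O8 and one to the adjacent carbon, and that adjacent carbon bears a methyl group and a vinyl group.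

Now the right side. N5 has kept both hydrogens and its ring, and it has C7 as a new neighbour, which gives it a formal positive charge. O8 is bonded to C7 by a single bond and carries a formal negative charge. C7 keeps its double bond to the carbon with the methyl and vinyl groups, and it goes from two neighbours to three. The new bond joins the two partners. The chlorine atom, the ring and the vinyl group are drawn alike on both sides. The drawing places the change at N5, C7 and O8.

The drawing leaves the energy open, and the place of the transition state. We fix our terms for that. Barriers are counted from the complex of the two partners; the geometries were optimised in that medium too; unless something else is named they are given in electronic energy, in a conductor-like polarizable continuum model of tetrahydrofuran, at B3LYP-D3(BJ)/ma-def2-SVP (with p functions on hydrogen). For the bonds, charges are IAO charges and bond orders are Wiberg bond orders in the IAO basis.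

We now walk the path from the reactant end to the product end. The pair of atoms to watch is N5 and C7. At 3% of the stretch of the path in which the bonds change the electronic energy at B3LYP-D3(BJ)/ma-def2-SVP (with p functions on hydrogen) in a conductor-like polarizable continuum model of tetrahydrofuran is 4.4 kcal/mol above the complex of the two partners, with N5-C7 at 2.76 Å (bond order 0.04). The path runs in one stage.

Where does the transition state lie? The transition state comes at 60% of the stretch of the path in which the bonds change. Is that early or late? Judged by how far the bond changes have come, the transition state is early. How high is the barrier? The calculation gives a barrier in electronic energy above the complex of the two partners at B3LYP-D3(BJ)/ma-def2-SVP (with p functions on hydrogen) in a conductor-like polarizable continuum model of tetrahydrofuran that comes to 6.9 kcal/mol. Beside it stands a barrier in electronic energy above the complex of the two partners at ωB97M-V/def2-TZVP//B3LYP-D3(BJ)/ma-def2-SVP (with p functions on hydrogen) in a conductor-like polarizable continuum model of tetrahydrofuran that comes to 8.6 kcal/mol.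

At what point on the stretch is N5-C7 half changed? N5-C7 is half changed at 68% of the stretch of the path in which the bonds change.

We return to the pair N5 and C7. At 76% of the stretch of the path in which the bonds change the electronic energy at B3LYP-D3(BJ)/ma-def2-SVP (with p functions on hydrogen) in a conductor-like polarizable continuum model of tetrahydrofuran is 6.5 kcal/mol above the complex of the two partners, with N5-C7 at 1.93 Å (bond order 0.45). The point at 76% of that stretch is not the path's end: its energy stands 3.0 kcal/mol above the minimum at the product end of the path. Next comes a reaction energy in electronic energy between the minima at the two ends of the path at B3LYP-D3(BJ)/ma-def2-SVP (with p functions on hydrogen) in a conductor-like polarizable continuum model of tetrahydrofuran that comes to 3.5 kcal/mol.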